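In `CO/[CH:3]=[CH:8]/[CH:6]=[CH:4]/COC/[CH:5]=[CH:1]/C(F)(F)F>>CO[C@H:3]1[CH:8]=[CH:6][C@H:4]2COC[C@H:5]2[C@@H:1]1C(F)(F)F`, a methoxy group sits on C3, at one end of the diene carbons C3, C8, C6 and C4, and the other end, C4, carries a methylene group. That methylene group starts a link of three atoms, methylene, oxygen, methylene, which ends at C5. C5 is one carbon of the second alkene, and its partner C1 bears the trifluoromethyl group. Each of the six labelled carbons also carries one hydrogen. Read along the chain, the reactant holds a diene and an alkene in one molecule, so this is an intramolecular Diels-Alder reaction. The two ends of the diene are C3 and C4, the two alkene carbons are C1 and C5, and the product as drawn joins C3 to C1 and C4 to C5. C3-C1 forms between the carbon with the methoxy group and the carbon with the trifluoromethyl group, and these two groups end up on neighbouring ring carbons. C4-C5 forms between the two carbons that hold the link, and that bond closes the ring with the oxygen in it. The product as drawn has a six-membered carbocycle and a five-membered ring with the ether oxygen, and the two rings share one bond. The one double bond left in the product lies between C8 and C6, the two inner carbons of the diene. C3, C4, C5 and C1 are stereocentres in the product as drawn. The transition state of this closure has the cis shape.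

No structure was relaxed in a solvent: each number there rests on single points at the gas-phase geometries and is set against the gas phase; energies are electronic, at B3LYP-D3(BJ)/def2-SVP, the barrier counted from the minimum at the reactant end of the path; 0.5 kcal/mol or less counts as about the same. The calculation gives this closure a barrier of 18.3 kcal/mol in the gas phase. With the conductor-like model, acetonitrile lowers the barrier by 0.4 kcal/mol; toluene lowers it by 0.2 kcal/mol: both count as about the same as in the gas phase. With SMD, acetonitrile lowers the barrier by 0.2 kcal/mol; toluene leaves it unchanged to the tenth of a kcal/mol: both count as about the same as in the gas phase. Which of the two continuum models is used, the conductor-like one or SMD, moves the barrier by no more than 0.5 kcal/mol for either solvent. By charge is meant the IAO charge. The labelled atoms as drawn are the diene carbons C3, C8, C6 and C4 and the alkene carbons C5 and C1: at them C3-C1 forms, C4-C5 forms, C3-C8 drops to a single bond, C6-C4 drops to a single bond, C1-C5 drops to a single bond, and C8-C6 rises to a double bond. Signs aside, the labelled atoms bear about as much charge at the transition state as at the reactant end of the path. Of every 100 steps computed alike whose labelled atoms bear about as much charge, signs aside, at the transition state, acetonitrile in the conductor-like model lowers the barrier in 47, leaves it about the same in 35 and raises it in 18: this step is one of the 35 with about the same barrier; in SMD acetonitrile leaves this step's barrier about the same.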